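The groups on and next to the reacting atoms can be read from the drawn reaction, `COC(=O)[c:5]1c(=O)o[cH:9][cH:3][cH:2]1.COC(=O)O[CH:1]=[CH2:8]>>COC(=O)O[C@H:1]1[C@H:9]2OC(=O)[C@:5](C(=O)OC)([CH:2]=[CH:3]2)[CH2:8]1`. The step drawn here, read from left to right, is a Diels-Alder reaction of a 2-pyrone with an alkene. The pyrone, `COC(=O)[c:5]1[cH:2][cH:3][cH:9]oc1=O`, is a six-membered lactone ring. Its ring oxygen links C9 to the lactone carbonyl carbon, and that carbonyl carbon is bonded to C5. The four remaining ring carbons, C5, C2, C3 and C9, make up the diene, with C5-C2 and C3-C9 as its double bonds and C2-C3 as the single bond between them. C5, one end of the diene, has no hydrogen: it carries a methyl ester group and stands next to the lactone carbonyl carbon, which places two carbonyl groups at this end. C9, the other end, carries one hydrogen and is bonded to the ring oxygen. C2 and C3, the inner carbons of the diene, each carry one hydrogen and no other group. The alkene, `[CH2:8]=[CH:1]OC(=O)OC`, is methyl vinyl carbonate. C1 carries one hydrogen and the oxygen of the methyl carbonate group, and C8 is a plain methylene end with two hydrogens.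

Two bonds form in this step. C5-C8 forms between the ester-bearing end of the diene and the methylene end of the alkene. C9-C1 forms between the two carbons that each bear an oxygen. No bond breaks as drawn, and the remaining changes are changes of order. C5-C2 and C3-C9 each drop to a single bond, C8-C1 drops to a single bond, and C2-C3 rises to a double bond. The product, `COC(=O)O[C@@H:1]1[CH2:8][C@@:5]2(C(=O)OC)[CH:2]=[CH:3][C@@H:9]1OC2=O`, is bicyclic, with C5 and C9 as its bridgeheads. Three bridges connect them: the alkene unit C2-C3, the saturated unit of C8 and C1, and the lactone unit of carbonyl carbon and ring oxygen. The new carbocycle contains C5, C2, C3, C9, C1 and C8, six atoms in all. In the product, C5 is bonded to four carbons: C2, C8, the lactone carbonyl carbon and the ester carbon. C9 keeps its hydrogen and its ring oxygen, and C1, now bonded to C9 and C8, keeps its hydrogen and the carbonate group.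

Energies are electronic, at B3LYP-D3(BJ)/def2-SVP in the gas phase, counted from the complex of the two partners; how far a bond has come means the share made of its change in Wiberg bond order between the path's two ends. This step's barrier is 26.9 kcal/mol and its reaction energy -14.5 kcal/mol. At the saddle point C5-C8 measures 2.18 Å (bond order 0.41) and C9-C1 measures 2.17 Å (bond order 0.41). 42%: so far, on the mean, the two forming bonds have come at the saddle point; over 32 steps of the class, computed alike, the median is 40%, and the middle eight tenths run from 37% to 42%: this step lies at the upper edge of that span, within a point of its end. Up to a reaction energy of -13.6 kcal/mol, their median, these steps make up the more downhill half, with saddle points at a median of 40%; the other half at 42%: in this class the bonds have come less far at the saddle points of the more downhill steps; this step is of the more downhill half. Three classes computed alike, in the order of their median reaction energies, each with that median and with the median of how far the bonds have come at its saddle points: a retro-Diels-Alder loss of dinitrogen from the bicyclic adduct of an azine and an alkene, 208 steps: -35.3 kcal/mol, 39%; this step's class, 32 steps: -13.6 kcal/mol, 40%; a loss of dihydrogen from a five-membered ring (a 1,4-elimination across the ring), 159 steps: +9.0 kcal/mol, 47%. A next step of this step's class has 3 points to allow for around the class's median: eight of ten or more of its steps keep within that; less far the more downhill that next step is. B3LYP-D3(BJ)/def2-SVP puts this step's reaction energy too high: on the same geometries ωB97M-V/def2-TZVP gives -23.5 kcal/mol. At ωB97M-V/def2-TZVP the median reaction energy for this step's class would be about -21 kcal/mol in place of -13.6 kcal/mol.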